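`COc1ccccc1[C@@H:7]([CH3:9])[O:2][CH:6]=[O:5]>>COc1ccccc1[CH:7]=[CH2:9].[O:2]=[CH:6][OH:5]`

`Fc1ccccc1[C@@H:7]([CH3:9])[O:2][CH:6]=[O:5]>>Fc1ccccc1[CH:7]=[CH2:9].[O:2]=[CH:6][OH:5]`

The two reactions shown share their class: either one, taken from left to right as drawn, is an ester pyrolysis (syn elimination of an acid from a carboxylic or carbonic ester).

Both the 2-methoxyphenyl member and the 2-fluorophenyl member have one formate ester unit on the left-hand side: O2 joins C7 to the formyl carbon C6, C6 carries O5 as its carbonyl oxygen, and C7 bears a benzene ring and the methyl carbon C9, one of whose hydrogens is H9. The right-hand side of each reaction holds two separate molecules, formic acid and a styrene. Formic acid contains O2, C6, O5 and H9; the styrene contains the ring, with C7 and C9 as its vinyl group. In both reactions H9-O5 forms, H9-C9 breaks and C7-O2 breaks. C9-C7 rises to a double bond, O2-C6 rises to a double bond, and C6-O5 drops to a single bond. The one group that is changed is the substituent on the ring: a methoxy group in the 2-methoxyphenyl member, a fluorine atom in the 2-fluorophenyl member. On both sides of each reaction it stands on the ring carbon next to the one bonded to C7. That places it further off: on no atom whose bonds change and next to none, with two ring carbons between it and C7.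

For both members the reaction energy is taken between the separate, relaxed molecules of the two sides, right-hand side less left-hand side; the level B3LYP-D3(BJ)/def2-SVP and electronic energy are common to the four reaction energies; lower means further towards the negative; at 1.0 kcal/mol or less apart, two reaction energies are too close to call; in the solvent model no structure is relaxed again: reactants and products stand as optimised in the gas phase. The reaction energies in the gas phase are 20.6 kcal/mol (the 2-methoxyphenyl member) and 19.6 kcal/mol (the 2-fluorophenyl member), 1.0 kcal/mol from each other: no lower member is named. The 2-methoxyphenyl member has a reaction energy of 17.4 kcal/mol in a conductor-like polarizable continuum model of acetonitrile, the 2-fluorophenyl member one of 16.1 kcal/mol; the two differ by 1.3 kcal/mol, with the 2-fluorophenyl member the lower. The difference, the 2-fluorophenyl member's reaction energy less the 2-methoxyphenyl member's, is what a formal exchange would cost or give: the 2-fluorophenyl member's reaction forwards together with the 2-methoxyphenyl member's backwards. The shifts from the gas phase to the conductor-like model of acetonitrile are -3.2 kcal/mol (the 2-methoxyphenyl member) and -3.5 kcal/mol (the 2-fluorophenyl member); that takes the difference from -1.0 kcal/mol to -1.3 kcal/mol: a change of 0.3 kcal/mol. Within the class (156 counted pairs from 168 reactions), the median sizes are 2.9 kcal/mol for the shift of a reaction energy and 0.3 kcal/mol for the change of a difference; in eight pairs out of ten the change stays at 0.6 kcal/mol or less; for the 87 pairs that can be ranked in the gas phase, the ranking in the conductor-like model of acetonitrile is the same in 75, reversed in none and too close to call in 12; this pair is one of the pairs counted for the class. For one more pair from the class, take the difference in the conductor-like model of acetonitrile to be its value in the gas phase: within 0.6 kcal/mol of that value eight times out of ten; the lower member stays the lower in 75 of 87 pairs that can be ranked; single reaction energies are shifted at least twice as much, 2.9 kcal/mol against 0.3 kcal/mol in the median; whether the continuum model is right in itself, these counts do not say. This pair: a change of 0.3 kcal/mol in the difference, within the 0.6 kcal/mol that covers eight pairs in ten; in the gas phase no lower member can be named, while in the conductor-like model of acetonitrile the 2-fluorophenyl member lies lower.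

How often such an estimate holds was counted on some computed cases of the class; for further cases it may hold less often.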